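The step as drawn is `c1ccc([N-:3][N+:9]#[CH:2])cc1.C[C:7]#[C:6]CO>>C[c:7]1[n:3](-c2ccccc2)[n:9][cH:2][c:6]1CO`. In the left-hand molecule a phenyl group sits on N3, which carries the formal negative charge. Next to it stands N9 with the formal positive charge, and N9 is joined by a triple bond to C2, which bears one hydrogen. In the other partner, C6 and C7 share a triple bond; C7 bears a methyl group and C6 bears a hydroxymethyl group. The new bonds are C2-C6 and N3-C7. The product `C[c:7]1[c:6](CO)[cH:2][n:9][n:3]1-c1ccccc1` holds a ring of five atoms, with the methyl group on C7 beside the phenyl-bearing N3.

The step drawn here, read from left to right, is a 1,3-dipolar cycloaddition of a nitrile imine to an alkyne.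

How high is the barrier of this step, and what happens to that number as the kind of energy changes? Unless something else is named, barriers are counted from the separated molecules and given in electronic energy, in the gas phase, at ωB97M-V/def2-TZVP//B3LYP-D3(BJ)/def2-SVP. On this footing the calculation finds a barrier of 8.5 kcal/mol at ωB97M-V/def2-TZVP//B3LYP-D3(BJ)/def2-SVP in the gas phase, in electronic energy, above the separated molecules.

What does zero-point energy do to that number? With it included, the computed step carries a barrier of 9.4 kcal/mol at ωB97M-V/def2-TZVP//B3LYP-D3(BJ)/def2-SVP in the gas phase, in electronic energy with zero-point energy, above the separated molecules. Going from electronic energy to electronic energy with zero-point energy at B3LYP-D3(BJ)/def2-SVP in the gas phase moves the barrier, counted from the separated molecules, by 0.9 kcal/mol: the two values count as about the same.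

And enthalpy? For this kind of energy the same saddle point shows a barrier of 9.0 kcal/mol at ωB97M-V/def2-TZVP//B3LYP-D3(BJ)/def2-SVP in the gas phase, in enthalpy, above the separated molecules. Going from electronic energy to enthalpy at B3LYP-D3(BJ)/def2-SVP in the gas phase moves the barrier, counted from the separated molecules, by 0.5 kcal/mol: the two values count as about the same.

What becomes of the number in free energy, with every vibration treated as harmonic? The same structures now give a barrier of 22.6 kcal/mol at ωB97M-V/def2-TZVP//B3LYP-D3(BJ)/def2-SVP in the gas phase, in free energy (harmonic, 1 atm), above the separated molecules. Going from electronic energy to free energy (harmonic, 1 atm) at B3LYP-D3(BJ)/def2-SVP in the gas phase raises the barrier, counted from the separated molecules, by 14.1 kcal/mol.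

How do the soft vibrations enter? The treatment of low modes after Grimme gives each vibration an entropy between that of a harmonic oscillator and that of a free rotor, nearer the rotor the softer the vibration, while zero-point energy and enthalpy stay harmonic. Treated in this way, the step has a barrier of 23.0 kcal/mol at ωB97M-V/def2-TZVP//B3LYP-D3(BJ)/def2-SVP in the gas phase, in free energy (low modes after Grimme, 1 atm), above the separated molecules. Going from electronic energy to free energy (low modes after Grimme, 1 atm) at B3LYP-D3(BJ)/def2-SVP in the gas phase raises the barrier, counted from the separated molecules, by 14.5 kcal/mol.

What remains is the standard state. With harmonic vibrations and the molar standard state, the computed step has a barrier of 20.7 kcal/mol at ωB97M-V/def2-TZVP//B3LYP-D3(BJ)/def2-SVP in the gas phase, in free energy (harmonic, 1 M), above the separated molecules. With the low modes after Grimme and the molar standard state, the saddle point carries a barrier of 21.1 kcal/mol at ωB97M-V/def2-TZVP//B3LYP-D3(BJ)/def2-SVP in the gas phase, in free energy (low modes after Grimme, 1 M), above the separated molecules. Going from electronic energy to free energy (low modes after Grimme, 1 M) at B3LYP-D3(BJ)/def2-SVP in the gas phase raises the barrier, counted from the separated molecules, by 12.6 kcal/mol.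

Where does the step lead, once the ring is closed?

The step has a reaction energy of -100.6 kcal/mol at B3LYP-D3(BJ)/def2-SVP in the gas phase, in electronic energy, between the minima at the two ends of the path.

The path shows a reaction energy of -103.8 kcal/mol at ωB97M-V/def2-TZVP//B3LYP-D3(BJ)/def2-SVP in the gas phase, in electronic energy, between the minima at the two ends of the path.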